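The reactant `O=CC[N:1]([CH3:6])[CH3:4]` is a tertiary amine. N1 carries two methyl groups, whose carbons are C4 and C6, and a two-carbon arm that ends in an aldehyde. On the product side stand `O=CC[N+:1](=[CH2:6])[CH2-:4]` and `[H][H]`. The arm with the aldehyde is drawn the same on both sides.

Which bonds must change? H4 sits on C4 and H6 sits on C6, and the two hydrogens end up bonded to one another. C4-H4 breaks, C6-H6 breaks, and H4-H6 forms. In the drawn product N1 bears a positive formal charge, C4 a negative one, and N1-C6 rises to a double bond.

What shape must the reacting atoms take? The chain runs H4, C4, N1, C6, H6, and the new bond joins its two ends. At the transition state the reacting atoms form a ring of five atoms.

How high is the barrier of such a loss of dihydrogen, before anything is computed for this molecule itself? One way is to lean on related reactions. What makes them related, and how many are counted?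

What makes these reactions one class: H4-H6 forms, C4-H4 and C6-H6 break, and C4-N1 and N1-C6 change their bond order; one reactant molecule; the data set of Grambow, Pattanaik and Green, computed anew at B3LYP-D3(BJ)/def2-SVP. Nothing else is shared by rule. The numbers of the class are counted over 35 of the reactions of this class from the data set of Grambow, Pattanaik and Green that we have computed anew, each with a path of our own that joins its two ends.

A convention comes before the energies: unless something else is named, an energy here is an electronic energy at ωB97M-V/def2-TZVP on geometries from B3LYP-D3(BJ)/def2-SVP in the gas phase, and a barrier is counted from the minimum at the reactant end of the path. The collected barriers have a median barrier of the class of 89.1 kcal/mol in electronic energy above the minimum at the reactant end of the path. Toward the upper end of the spread stands a 90th-percentile barrier of the class of 92.9 kcal/mol.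

What does the card say for this amine, and how near does it come? Here the class card's estimate of 89.1 kcal/mol for the barrier in electronic energy above the minimum at the reactant end of the path at ωB97M-V/def2-TZVP//B3LYP-D3(BJ)/def2-SVP in the gas phase, made without this reaction, came out 13.5 kcal/mol too high. How reliable is this way of estimating over the counted reactions? The test yields a mean absolute error of 5.1 kcal/mol for the card's own estimate of the barrier in electronic energy (the median of the other members), each member left out in turn, and for 49% of the members the left-out estimate lies within two kcal/mol of the calculated barrier.

What does this reaction's own path show? The saddle point lies at a 75.6 kcal/mol barrier in electronic energy above the minimum at the reactant end of the path at ωB97M-V/def2-TZVP//B3LYP-D3(BJ)/def2-SVP in the gas phase. From one end of the path to the other the calculation finds a reaction energy of 63.7 kcal/mol in electronic energy between the minima at the two ends of the path at ωB97M-V/def2-TZVP//B3LYP-D3(BJ)/def2-SVP in the gas phase. As for where the saddle point lies along the path, the transition state is late.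

How far apart are the reacting atoms at the saddle point? The spread of the related saddle points is marked by a 10th-percentile H4-H6 length of 0.88 Å at the transition states of the class, a 90th-percentile C4-H4 length of 2.01 Å and a 90th-percentile C6-H6 length of 1.84 Å.

For the new bond, the class card's estimate of 0.90 Å for H4-H6 at the transition state, made without this reaction, came out 0.01 Å too short. For the two breaking bonds, the class card's estimate of 1.89 Å for C4-H4 at the transition state, made without this reaction, came out 0.14 Å too long, and the class card's estimate of 1.72 Å for C6-H6 at the transition state, made without this reaction, came out 0.02 Å too short. The optimised saddle point itself has H4-H6 at 0.91 Å and C4-H4 at 1.75 Å and C6-H6 at 1.74 Å at the transition state.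

Do the two methyl groups give up their hydrogens alike? By length, C4-H4 at the transition state, 1.75 Å, and C6-H6, 1.74 Å, are about the same. For the progress of the bonds, bond orders are Wiberg bond orders in the IAO basis, at B3LYP-D3(BJ)/def2-SVP, and by that measure H4-H6, C4-H4 and C6-H6 are about equally far along at the transition state.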